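We put the step on the board: `c1cc2ncc(c(c2cc1O[C@@H](C)c1c(c(ccc1Cl)F)Cl)C(F)F)/[CH:5]=[CH:4]/C(O)=O.[CH:9]1C[CH:1]=[CH:7][CH:8]=1>>c1(O[C@@H](C)c2c(Cl)c(ccc2Cl)F)ccc2c(c(C(F)F)c(cn2)[C@@H:5]2[C@@H:9]3C[C@@H:1]([CH:7]=[CH:8]3)[C@H:4]2C(O)=O)c1`. The forecaster reasoned that the cyclopentadiene should come ready, held in its reactive shape. The forecaster was shown the drawings, the bonds that change, the method and what was asked, but no number.

Let us read the drawing. On the substrate, C4 bears the carboxylic acid, C5 bears the fused ring system, and the two are joined by a double bond. On the cyclopentadiene, C1 and C9 are the ends of the diene, with C7 and C8 between them. In the product, C5-C9 and C4-C1 are new bonds. C5-C4, C9-C8 and C7-C1 each drop to a single bond, and C8-C7 turns into a double bond. As drawn, the step is a Diels-Alder reaction.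

Back to the forecaster's reasoning about the height of the barrier. The forecaster reasoned that the carboxyl group should lower the acceptor orbital of the alkene and polarize it. It thought that the electron-poor ring should add some activation. It also thought that the difluoromethyl group would twist that ring, and that the alkene would pay for giving up its conjugation. The forecaster judged that this alkene should react more slowly than a plain acrylic acid. The forecaster concluded that counting no thermal or entropic penalty should help keep the barrier down.

Then the two forming bonds. The forecaster reasoned that polarization by the carboxyl group should favour bonding at C5. It thought that the ring on C5 would pull the other way. The forecaster concluded that the carboxyl effect would win narrowly, and that C5-C9 would be shorter than C4-C1.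

Now we turn to the calculation. Both geometries and energies were taken from OrbMol v2 (a neural network potential). The potential imitates ωB97M-V with def2-TZVPD. A small network taught on related steps at the potential's target DFT level corrected both geometries and energies. Barriers count from the isolated molecules, as gas-phase electronic energy.

How high is the climb? We write down an activation barrier of 11.5 kcal/mol. The blind forecast of 15.0 kcal/mol for the barrier lies 3.5 kcal/mol over the calculated value. For the whole step we note a -26.2 kcal/mol reaction energy between the separated, relaxed molecules of the two sides. The barrier belongs to a single initial conformer.

Next we look at the transition state itself. The charges and the Wiberg bond orders are those of GFN2-xTB. The two new bonds carry a C5-C9 bond order of 0.35 in the transition state and a C4-C1 bond order of 0.31. On the substrate we read a C5-C4 bond order of 1.41. Over the diene carbons we read a C9-C8 bond order of 1.44, a C8-C7 bond order of 1.42 and a C7-C1 bond order of 1.45. What about charge between the partners? The substrate has taken up electron density at the transition state, and the cyclopentadiene has given up electron density at the saddle point.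

Last come the lengths. The calculation sets down C5-C9 at 1.57 Å at the product end of the path and C4-C1 at 1.57 Å at the path's end. Against those, the optimised saddle point shows C5-C9 measuring 2.17 Å at the transition state. The guess of 2.17 Å for C5-C9 is exactly the calculated value. The other new bond stands at C4-C1 at 2.21 Å at the saddle point. The forecast of 2.28 Å for C4-C1 is 0.07 Å longer than the calculated value. The carbonyl group on the alkene lies under the diene (endo), and the other approach is not told here.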